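On seeing the structures, the forecaster thought of the ends of the two molecules and of how they would meet. The step in question is drawn as `C1CC1[N+:2](=[CH2:9])[O-:4].CC(C)OC[C:3]#[CH:7]>>CC(C)OC[C:3]1=[CH:7][O:4][N:2](C2CC2)[CH2:9]1`. The step drawn here, read from left to right, is a 1,3-dipolar cycloaddition of a nitrone to an alkyne. Partner A is `[CH2:9]=[N+:2]([O-:4])C1CC1`, which bears N2, O4 and C9, and partner B is `[CH:7]#[C:3]COC(C)C`, which bears C3 and C7. In partner A, N2 bears a cyclopropyl group, is doubly bonded to C9, an unsubstituted carbon, and is singly bonded to O4, which carries the formal negative charge. In partner B, C3 bears the isopropoxymethyl group and C7 bears only a hydrogen. Two bonds form, C9-C3 and O4-C7, and the product ring holds five atoms: C3, C7, O4, N2 and C9. C9-N2 drops to a single bond, and C3-C7 is drawn triple on the left and double on the right.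

The forecaster reasoned that C9 would be open to approach and fairly electrophilic, and that O4 would carry most of the nucleophilic character. The forecaster thought C7 would be the more accessible end of the alkyne. It reasoned that the pairing drawn here would be the less favoured of the two possible pairings, since it would set C9 beside the substituent. For an unactivated alkyne the forecaster expected a cost in bringing the partners into a cyclic arrangement, though a start from the complex should trim that cost. The forecaster inferred a figure for the barrier from these points. The forecaster pictured the transition state as central. It reasoned that the bond at the electrophilic C9 should be the shorter forming distance, and that O4-C7 would stay somewhat longer.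

In the calculation, the path has a single stage. The optimised structure places C9-C3 at 2.13 Å at the transition state. The forecast of 2.18 Å for C9-C3 turned out 0.05 Å too long, which counts as a hit. For the oxygen end, the same structure has O4-C7 at 2.13 Å. The forecast of 2.32 Å for O4-C7 turned out 0.19 Å too long. In the product the ring has C9-C3 at 1.51 Å at the product end of the path and O4-C7 at 1.36 Å.

Bond orders are Wiberg bond orders in the IAO basis, at B3LYP-D3(BJ)/def2-SVP. How far have the bonds come at the saddle point? The forming pair carries a C9-C3 bond order of 0.37 at the transition state and an O4-C7 bond order of 0.32. Of the bonds already present in the partners, the structure has a C9-N2 bond order of 1.37, a C3-C7 bond order of 2.47 and an N2-O4 bond order of 1.23. C9-C3 has covered 36% of the way to its product bond order, and O4-C7 has covered 29% of the way to its product bond order. The two forming bonds have made 33% of their change in bond order on average. The blind forecast that the transition state would be central does not hold: the saddle point is early.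

The question of cost comes next. Unless the sentence names something else, read every energy as free energy (low modes after Grimme, 1 M) at ωB97M-V/def2-TZVP on geometries from B3LYP-D3(BJ)/def2-SVP in the gas phase and every barrier as measured from the complex of the two partners. Of the two frontier pairings, the gap from the HOMO of partner B to the LUMO of partner A at B3LYP-D3(BJ)/def2-SVP, 6.5 eV, is smaller than the gap from the HOMO of partner A to the LUMO of partner B at B3LYP-D3(BJ)/def2-SVP, 6.8 eV. Each partner pays for reaching its saddle-point shape: the electronic distortion energy of partner B at B3LYP-D3(BJ)/def2-SVP in the gas phase, 10.4 kcal/mol, is smaller than that of partner A, 12.8 kcal/mol. The 12.8 kcal/mol of electronic energy to distort partner A, the 10.4 kcal/mol of electronic energy to distort partner B and the electronic interaction energy of -16.8 kcal/mol between them add up to the barrier of 6.4 kcal/mol in electronic energy above the separated molecules at B3LYP-D3(BJ)/def2-SVP in the gas phase. The whole step comes out with a -38.3 kcal/mol reaction energy at ωB97M-V/def2-TZVP//B3LYP-D3(BJ)/def2-SVP in the gas phase, in free energy (low modes after Grimme, 1 M), between the minima at the two ends of the path. For the climb from the complex, the calculation gives a barrier of 19.7 kcal/mol at ωB97M-V/def2-TZVP//B3LYP-D3(BJ)/def2-SVP in the gas phase, in free energy (low modes after Grimme, 1 M), above the complex of the two partners. The blind forecast of 21.0 kcal/mol for the barrier in free energy (low modes after Grimme, 1 M) above the complex of the two partners at ωB97M-V/def2-TZVP//B3LYP-D3(BJ)/def2-SVP in the gas phase turned out 1.3 kcal/mol too high, which counts as a hit.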